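Which groups sit on the atoms that react? The reactant is `C[C:2](C)([C:1]#[CH:6])[O:9][S@:3](=O)C1CC1`. C2 carries two methyl groups and is bonded to C1, the inner carbon of a carbon-carbon triple bond whose outer carbon, C6, bears one hydrogen. O9 joins C2 to the sulfur S3, and S3 also bears a cyclopropyl group and a doubly bonded oxygen.

What does the drawing give as the product? It is `C[C:2](C)=[C:1]=[CH:6][S@@:3](=O)(C1CC1)=[O:9]`, in which S3 is bonded to C6, to the cyclopropyl group and to two oxygens, O9 among them.

The step drawn here, read from left to right, is a [2,3] rearrangement of a propargyl sulfinate to an allenyl sulfone.

Which bonds change, and between which atoms? C6-S3 forms, and C2-O9 breaks. C1-C2 rises to a double bond, and O9-S3 rises to a double bond. C6-C1, a triple bond in the reactant, is a double bond in the product, and C1 is the middle carbon of the allene.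

Which atoms take part at the saddle point? There the reacting atoms C2, C1, C6, S3 and O9 form a ring of five atoms.

Nothing was optimised in a solvent model: the gas-phase geometries are kept, and the energy in such a model is computed on them as they are; one level serves throughout, B3LYP-D3(BJ)/def2-SVP, and the energies are electronic; every barrier is taken from the reactant at its lowest located minimum.

The barrier of this step is 31.4 kcal/mol in the gas phase, 29.9 kcal/mol in a conductor-like polarizable continuum model of acetonitrile, and the shift is -1.5 kcal/mol.

Taking the 79 counted steps of the class together, a median shift of -1.9 kcal/mol is found, and a span of -3.1 kcal/mol to -1.3 kcal/mol for eight of ten; this step, itself counted, lies within that span.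

Where a further step of this class comes in, the barrier in the gas phase less 1.9 kcal/mol serves as the estimate of the one in the conductor-like model of acetonitrile; the margin that goes with the estimate is 1.2 kcal/mol (so far does the span reach from its median); the margin takes up the spread of the shift: how near a continuum model comes to a real solvent is another matter; with 1.2 kcal/mol of margin on 1.9 kcal/mol, eight cases of ten share the sign of the shift, while its size runs from -3.1 kcal/mol to -1.3 kcal/mol.

Carried out on this step, the rule gives 31.4 kcal/mol less 1.9 kcal/mol, that is 29.5 kcal/mol, beside 29.9 kcal/mol computed in the conductor-like model of acetonitrile, so that 0.4 kcal/mol lies between the two, inside the margin; had nothing been taken off, 1.5 kcal/mol would lie between the two.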